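`C/[C:8](c1ccc([N+](=O)[O-])cc1)=[S+:9]\[O-:2].FC(F)(F)[C:1]#[CH:3]>>C[C@@:8]1(c2ccc([N+](=O)[O-])cc2)[S:9][O:2][CH:3]=[C:1]1C(F)(F)F`

`CC(C)C/[C:8](C)=[S+:9]/[O-:2].FC(F)(F)[C:1]#[CH:3]>>CC(C)C[C@@:8]1(C)[S:9][O:2][CH:3]=[C:1]1C(F)(F)F`

Taken from left to right as drawn, the one reaction is a 1,3-dipolar cycloaddition of a sulfine (a thiocarbonyl oxide) to an alkyne and so is the other.

Both reactions have the same alkyne on the left-hand side: C1 bears the trifluoromethyl group, C3 bears a hydrogen atom, and a triple bond joins C1 to C3. Beside it stands a sulfine in which C8 carries a methyl group and a double bond to S9, while S9 carries a formal positive charge and a bond to O2, the atom with the formal negative charge. The right-hand side of each reaction is one molecule, a five-membered ring with the atoms C8, S9, O2, C3 and C1 in that order. It has two bonds that the left-hand side lacks: C8-C1 and O2-C3 are new bonds, and they close the ring. C8-S9 drops to a single bond, C1-C3 drops to a double bond, and the formal charges on S9 and O2 are gone.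

The one group that is changed stands directly on C8, an atom whose bonds change, on both sides of the reaction. On the right-hand side C8 is thus a ring atom bearing that group and the methyl group. In the 4-nitrophenyl member a carbon of the benzene ring is attached to C8, and the nitro group stands further off, at the para position of that ring. In the isobutyl member a methylene carbon is attached to C8, and the branch point is the next carbon along the chain.

Which member has the lower, that is the more negative, reaction energy is said only for differences above 1.0 kcal/mol; the four reaction energies are electronic energies, computed for the gas phase; either member's reaction energy is a difference between the separate, relaxed molecules of the two sides: right-hand side less left-hand side; the four numbers rest on the structures optimised at B3LYP-D3(BJ)/def2-SVP.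

At B3LYP-D3(BJ)/def2-SVP the 4-nitrophenyl member shows a reaction energy of -65.2 kcal/mol, the isobutyl member one of -67.0 kcal/mol; the difference comes to 1.8 kcal/mol, and the lower value belongs to the isobutyl member.

Taken at B3LYP-D3(BJ)/def2-TZVP, the reaction energy is -45.6 kcal/mol in the 4-nitrophenyl member's case and -46.5 kcal/mol in the isobutyl member's: too close to call, the difference being 0.9 kcal/mol.

The isobutyl member's reaction energy less the 4-nitrophenyl member's equals the energy of an exchange on paper, in which the isobutyl member's reaction runs forwards and the 4-nitrophenyl member's backwards.

On going from B3LYP-D3(BJ)/def2-SVP to B3LYP-D3(BJ)/def2-TZVP the reaction energy of the 4-nitrophenyl member shifts by +19.6 kcal/mol, the one of the isobutyl member by +20.5 kcal/mol; with its sign, the difference is -1.8 kcal/mol before and -0.9 kcal/mol after the change, 0.9 kcal/mol apart.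

The count for this class covers 566 pairs built from 461 reactions: 0.6 kcal/mol is the median size of a difference's change, 18.9 kcal/mol that of a reaction energy's shift; in eight pairs out of ten the change is 1.3 kcal/mol or less; a lower member can be named at B3LYP-D3(BJ)/def2-SVP in 435 pairs: at B3LYP-D3(BJ)/def2-TZVP the same member is lower in 389, the other in none, and the call is too close in 46; this pair is part of that count.

On a further pair from this class, the difference at B3LYP-D3(BJ)/def2-SVP is kept as the estimate at B3LYP-D3(BJ)/def2-TZVP, with 1.3 kcal/mol either way covering eight cases out of ten; of the 435 ranked pairs the ranking survives in 389; single reaction energies are shifted at least twice as much, 18.9 kcal/mol against 0.6 kcal/mol in the median; what is measured is the change of level, not the error of either level.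

The rule, applied to this pair, misses by 0.9 kcal/mol, within the 1.3 kcal/mol allowed; the isobutyl member lies lower at B3LYP-D3(BJ)/def2-SVP, while at B3LYP-D3(BJ)/def2-TZVP no lower member can be named.

How often such an estimate holds was counted on some computed cases of the class; for further cases it may hold less often.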